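I start with the drawing: `F[C:2]([CH:3]=[CH2:5])=[CH2:4].C[C:9](C)=[CH:6]C(=O)C(F)(F)F>>C[C:9]1(C)[CH2:5][CH:3]=[C:2](F)[CH2:4][C@@H:6]1C(=O)C(F)(F)F`. Fluorine sits on C2. C9 carries two methyl groups. C6 carries the trifluoroacetyl group. C4 and C5 are methylene ends of the chain. I commit to that reading.

The step drawn here, read from left to right, is a Diels-Alder reaction.

Two bonds form, C5-C9 and C4-C6. C3-C2 rises to a double bond. C5-C3, C2-C4 and C9-C6 each drop to a single bond. The new ring has six atoms.

What height and what energy change should I look for? The forecaster reasoned that two weak pi bonds traded for two sigma bonds should make the step strongly downhill. It expected the trifluoroacetyl group to pull the barrier below that of a plain alkene. It expected the two methyl groups on C9 to push the barrier up. It thought the fluorine on C2 should add a small penalty. The forecaster expected a barrier somewhat above that of a simple activated dienophile. It also expected the new quaternary center at C9 to cost product stability. It expected a reaction energy clearly negative but weakened by that center.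

Now I need an energy. What follows is electronic energy at ωB97M-V/def2-TZVP on geometries from B3LYP-D3(BJ)/def2-SVP in the gas phase, with each barrier counted from the separated molecules, wherever nothing else is named. The calculation gives a 22.9 kcal/mol barrier in electronic energy above the separated molecules at ωB97M-V/def2-TZVP//B3LYP-D3(BJ)/def2-SVP in the gas phase. On the height of this climb, the blind forecast of 25.0 kcal/mol for the barrier in electronic energy above the separated molecules at ωB97M-V/def2-TZVP//B3LYP-D3(BJ)/def2-SVP in the gas phase proved 2.1 kcal/mol too high.

I go through the kinds of energy one at a time. Adding the zero-point term, I reach a 24.8 kcal/mol barrier in electronic energy with zero-point energy above the separated molecules at ωB97M-V/def2-TZVP//B3LYP-D3(BJ)/def2-SVP in the gas phase. Next comes a 23.9 kcal/mol barrier in enthalpy above the separated molecules at ωB97M-V/def2-TZVP//B3LYP-D3(BJ)/def2-SVP in the gas phase. Then I write down a 39.0 kcal/mol barrier in free energy (harmonic, 1 atm) above the separated molecules at ωB97M-V/def2-TZVP//B3LYP-D3(BJ)/def2-SVP in the gas phase.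

The treatment of low modes after Grimme gives each vibration an entropy between that of a harmonic oscillator and that of a free rotor, closer to the rotor the softer the vibration, and it leaves zero-point energy and enthalpy harmonic. With that treatment I have a 39.4 kcal/mol barrier in free energy (low modes after Grimme, 1 atm) above the separated molecules at ωB97M-V/def2-TZVP//B3LYP-D3(BJ)/def2-SVP in the gas phase. The standard state comes last, and I note a 37.1 kcal/mol barrier in free energy (harmonic, 1 M) above the separated molecules at ωB97M-V/def2-TZVP//B3LYP-D3(BJ)/def2-SVP in the gas phase. Beside it stands a 37.5 kcal/mol barrier in free energy (low modes after Grimme, 1 M) above the separated molecules at ωB97M-V/def2-TZVP//B3LYP-D3(BJ)/def2-SVP in the gas phase.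

Now I keep the structures and change the method. Level after level on the same structures (the saddle point and the minima on both sides, from B3LYP-D3(BJ)/def2-SVP), the barrier in electronic energy above the separated molecules in the gas phase reads 15.8 kcal/mol at B3LYP-D3(BJ)/def2-SVP, 21.9 kcal/mol at M06-2X/def2-TZVP, 21.4 kcal/mol at ωB97X-D/6-311+G(d,p), 23.4 kcal/mol at ωB97X-D/def2-TZVP and 22.9 kcal/mol at ωB97M-V/def2-TZVP. I take the shifts singly. With B3LYP-D3(BJ)/def2-SVP as the reference, M06-2X/def2-TZVP//B3LYP-D3(BJ)/def2-SVP gives a barrier, counted from the separated molecules, that is 6.1 kcal/mol higher, in electronic energy in the gas phase. Next, with B3LYP-D3(BJ)/def2-SVP as the reference, ωB97X-D/6-311+G(d,p)//B3LYP-D3(BJ)/def2-SVP gives a barrier, counted from the separated molecules, that is 5.6 kcal/mol higher, in electronic energy in the gas phase. Then, with B3LYP-D3(BJ)/def2-SVP as the reference, ωB97X-D/def2-TZVP//B3LYP-D3(BJ)/def2-SVP gives a barrier, counted from the separated molecules, that is 7.6 kcal/mol higher, in electronic energy in the gas phase.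

Where does the step lead? Now the product side: the blind forecast of -30.0 kcal/mol for the reaction energy in electronic energy between the separate, relaxed molecules of the two sides at ωB97M-V/def2-TZVP//B3LYP-D3(BJ)/def2-SVP in the gas phase proved 11.4 kcal/mol too high. The step has a reaction energy of -41.4 kcal/mol in electronic energy between the separate, relaxed molecules of the two sides at ωB97M-V/def2-TZVP//B3LYP-D3(BJ)/def2-SVP in the gas phase. I add a reaction energy of -37.9 kcal/mol in electronic energy between the minima at the two ends of the path at ωB97M-V/def2-TZVP//B3LYP-D3(BJ)/def2-SVP in the gas phase. I finish on a reaction energy of -32.6 kcal/mol in electronic energy between the minima at the two ends of the path at B3LYP-D3(BJ)/def2-SVP in the gas phase.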